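How high is the barrier when an aromatic ring turns past its neighbour, and does the answer differ between a tetrazole ring and a pyrimidine ring at the axis?

Case A, `[c:3]1([NH:1]C(N[C@@H]2CCCC[C@H]2CN2CCC[C@@H](Cc3ccc(F)cc3)C2)=O)ccc[cH:7][c:5]1-[c:2]1[n:6]nn[n:4]1[CH3:9]`, joins a benzene ring to a tetrazole ring through C2-C5, with the tetrazole ring attached by its carbon. Case B, `c1(cc(C(F)(F)F)cc(C(C)(C(=O)[N:17](C)[c:18]2[c:13]([n:11]c(N3CCN(C)CC3)nc2)-[c:10]2[cH:12]ccc[c:14]2[CH3:15])C)c1)C(F)(F)F`, joins a benzene ring to a pyrimidine ring through C10-C13. Each shows a rotation around the bond linking two aromatic rings, through the flat form. Both axes carry the same set of neighbours at their flanks: a methyl group, a hydrogen, a bare ring nitrogen and a nitrogen substituent. The source of coordinates and energies is OrbMol v2, a neural network potential. The drawings part company in how that set is shared between the rings, and the flanks of each axis are the place to read first.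

Around C2-C5 of case A, N4 bears a methyl group, N6 is bare, C3 bears a nitrogen substituent and C7 bears a hydrogen. In the flat form of case A N4 lines up with C7, and N6 with C3. Next to the axis of case B, C12 bears a hydrogen, C14 bears a methyl group, N11 is bare and C18 bears a nitrogen substituent. At the saddle point C14 of case B faces N11 and C12 faces C18. The nitrogen substituent belongs to a urea in case A, and to an amide with a methyl group on its nitrogen in case B. The molecules differ in more than the groups next to the axis. Away from the axis, case A carries a cyclohexane ring and a piperidine ring with a fluorobenzyl group, while case B carries a piperazine ring on the carbon between its ring nitrogens and a benzene ring with trifluoromethyl groups. The potential was fitted to ωB97M-V/def2-TZVPD. The energies follow, beginning with the tetrazole compound.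

Energies are gas-phase electronic energy, measured from the starting minimum. The turn crosses a saddle point 1.9 kcal/mol above the start for case A. Each barrier comes from one starting conformer only. The end of case A lies at 0.1 kcal/mol against the start, which counts as level. At the saddle point the angle between the two ring planes of case A comes to 0°; it is about 40° at the start and about 40° at the end. Where N4 of case A passes C7, H9···H7 closes to 2.12 Å at the saddle point. Where N6 of case A passes C3, the nearest approach is N6···H1 at 1.81 Å. C2-C5 of case A is 1.47 Å at all three points.

The other turn meets a 7.5 kcal/mol barrier for case B, set against 5.6 kcal/mol for the reverse step of case B. Counted from the start, the final form of case B is 1.9 kcal/mol higher. The twist about C10-C13 of case B reads 1° at the transition state, against about 45° at the start and about 70° at the end. Where C14 of case B passes N11, H15···N11 closes to 2.48 Å at the transition state. Where C12 of case B passes C18, H12···N17 closes to 2.10 Å in the transition state. The angle C14-C10-C13 of case B reads 123° at the saddle point, against 121° at the start and 120° at the end. One transition state was computed per molecule, and others may exist. The comparison rests on those paths. Case A passes over a barrier 5.6 kcal/mol lower than that of case B.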